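Question: how high is the barrier of the step that takes the beta-lactam `C[N:9]1[CH2:4][C@@H:2](C[Si](C)(C)C)[C:5]1=O` to the isocyanate `CN=C=O` and the alkene `C=CC[Si](C)(C)C`, and what does "the barrier" stand for?

The four-membered ring of the reactant holds C2, C4, N9 and C5. C2 carries the trimethylsilylmethyl group, C4 is the ring methylene, N9 bears a methyl group and C5 is the carbonyl carbon. C2-C5 and C4-N9 break, C2-C4 rises to a double bond and N9-C5 gains double-bond character. As drawn, from left to right, this step is a [2+2] cycloreversion of a beta-lactam to an alkene and an isocyanate.

The forecaster reasoned that a concerted path would be thermally forbidden as a suprafacial process. It reasoned that such a path should be asynchronous and high in energy. The carbonyl and the nitrogen lone pair should give some assistance to the opening ring. Silicon should also ease the climb a little by stabilising positive character at C2. For the energy of the whole step, the forecaster thought the isocyanate and the alkene less stable than the lost amide linkage. It expected the products to lie above the reactant on that account.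

For the numbers that answer this, unless something else is named, an energy here is an electronic energy at ωB97M-V/def2-TZVP on geometries from B3LYP-D3(BJ)/def2-SVP in the gas phase, and a barrier is counted from the reactant at its lowest located minimum. The calculation arrives at a 60.9 kcal/mol barrier in electronic energy above the reactant at its lowest located minimum at ωB97M-V/def2-TZVP//B3LYP-D3(BJ)/def2-SVP in the gas phase. The blind forecast of 57.0 kcal/mol for the barrier in electronic energy above the reactant at its lowest located minimum at ωB97M-V/def2-TZVP//B3LYP-D3(BJ)/def2-SVP in the gas phase was 3.9 kcal/mol too low. Across the whole step, the computed figure is an 18.1 kcal/mol reaction energy in electronic energy between the separate, relaxed molecules of the two sides at ωB97M-V/def2-TZVP//B3LYP-D3(BJ)/def2-SVP in the gas phase. The blind forecast of 9.0 kcal/mol for the reaction energy in electronic energy between the separate, relaxed molecules of the two sides at ωB97M-V/def2-TZVP//B3LYP-D3(BJ)/def2-SVP in the gas phase was 9.1 kcal/mol too low.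

The same saddle point can now be quoted in other kinds of energy. The first correction gives a 57.3 kcal/mol barrier in electronic energy with zero-point energy above the reactant at its lowest located minimum at ωB97M-V/def2-TZVP//B3LYP-D3(BJ)/def2-SVP in the gas phase. Next comes a 57.9 kcal/mol barrier in enthalpy above the reactant at its lowest located minimum at ωB97M-V/def2-TZVP//B3LYP-D3(BJ)/def2-SVP in the gas phase. The step to free energy brings a 55.4 kcal/mol barrier in free energy (harmonic, 1 atm) above the reactant at its lowest located minimum at ωB97M-V/def2-TZVP//B3LYP-D3(BJ)/def2-SVP in the gas phase.

The treatment of low modes after Grimme gives each vibration an entropy between that of a harmonic oscillator and that of a free rotor, the softer the vibration the closer to the rotor, while zero-point energy and enthalpy stay harmonic. That treatment yields a 56.3 kcal/mol barrier in free energy (low modes after Grimme, 1 atm) above the reactant at its lowest located minimum at ωB97M-V/def2-TZVP//B3LYP-D3(BJ)/def2-SVP in the gas phase. The other standard state then gives a 56.3 kcal/mol barrier in free energy (low modes after Grimme, 1 M) above the reactant at its lowest located minimum at ωB97M-V/def2-TZVP//B3LYP-D3(BJ)/def2-SVP in the gas phase. Its harmonic counterpart is a 55.4 kcal/mol barrier in free energy (harmonic, 1 M) above the reactant at its lowest located minimum at ωB97M-V/def2-TZVP//B3LYP-D3(BJ)/def2-SVP in the gas phase.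

What remains is the method applied to unchanged geometries. With the saddle point and the minima on both sides kept as optimised at B3LYP-D3(BJ)/def2-SVP, the barrier in electronic energy above the reactant at its lowest located minimum in the gas phase comes to 60.0 kcal/mol at B3LYP-D3(BJ)/def2-SVP, 56.9 kcal/mol at B3LYP/6-31G(d), 60.9 kcal/mol at M06-2X/6-311+G(d,p), 64.2 kcal/mol at M06-2X/6-31G(d) and 60.9 kcal/mol at ωB97M-V/def2-TZVP. Each of the other levels can also be set against the level of the geometries. In electronic energy in the gas phase, the change from B3LYP-D3(BJ)/def2-SVP to B3LYP/6-31G(d)//B3LYP-D3(BJ)/def2-SVP lowers the barrier, counted from the reactant at its lowest located minimum, by 3.1 kcal/mol. In electronic energy in the gas phase, the change from B3LYP-D3(BJ)/def2-SVP to M06-2X/6-31G(d)//B3LYP-D3(BJ)/def2-SVP raises the barrier, counted from the reactant at its lowest located minimum, by 4.2 kcal/mol. In electronic energy in the gas phase, the change from B3LYP-D3(BJ)/def2-SVP to M06-2X/6-311+G(d,p)//B3LYP-D3(BJ)/def2-SVP moves the barrier, counted from the reactant at its lowest located minimum, by 0.9 kcal/mol, which counts as about the same.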